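`O=[C:5]1[O:9][CH2:7][C@@H:6]1Cl>>O=[C:5]=[O:9].Cl[CH:6]=[CH2:7]`

`O=[C:5]1[O:9][CH2:7][C@H:6]1OC(F)(F)F>>O=[C:5]=[O:9].FC(F)(F)O[CH:6]=[CH2:7]`

As drawn, from left to right, either reaction is a loss of carbon dioxide from a beta-lactone ([2+2] cycloreversion to an alkene).

One group on C6 separates the two starting materials: the chloro member carries a chlorine atom there, and the trifluoromethoxy member carries a trifluoromethoxy group, bonded to C6 through its oxygen atom. The rest of the molecule is common to both. Each is a four-membered ring of C5, O9, C7 and C6. C5 is the carbonyl carbon of a cyclic ester, with O9 as the ring oxygen. C7 is a methylene carbon between O9 and C6, and C6 also bears one hydrogen.

In both reactions, two ring bonds break, C6-C5 and C7-O9, and no new bond forms between atoms that were apart. The other two ring bonds stay in place: O9-C5 rises to a double bond, and C6-C7 rises to a double bond. C5 and its two oxygens end up as carbon dioxide, and C6 and C7 end up as the alkene. The changed group stands directly on C6, an atom that loses a bond, and it stays on that carbon in the alkene product, with C7 as the methylene end.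

No structure is optimised anew for the other kind of energy: geometries and harmonic frequencies are those of B3LYP-D3(BJ)/def2-SVP; the level and the medium stay the same throughout: B3LYP-D3(BJ)/def2-SVP, in the gas phase; both members' barriers are counted from the reactant at its lowest located minimum; no lower barrier is named where the two lie within 1.0 kcal/mol; to get the zero-point-corrected energy, the harmonic vibrations' zero-point energy is added to the electronic energy.

For the chloro member the barrier in electronic energy is 41.3 kcal/mol, for the trifluoromethoxy member it is 43.1 kcal/mol: the two lie 1.8 kcal/mol apart, and the chloro member has the lower barrier.

The barriers in the zero-point-corrected energy are 38.4 kcal/mol for the chloro member and 40.2 kcal/mol for the trifluoromethoxy member; between the two lies a gap of 1.8 kcal/mol, the chloro member being the lower.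

Going from electronic energy to the zero-point-corrected energy, the barrier of the chloro member moves by -2.9 kcal/mol, that of the trifluoromethoxy member by -2.9 kcal/mol; the gap, the trifluoromethoxy member's barrier less the chloro member's, stays at +1.8 kcal/mol: no move, to the tenth.

Over 196 counted pairs, made of 106 reactions of this class, a barrier's move has a median size of 2.5 kcal/mol, a gap's move one of 0.2 kcal/mol, and eight of ten gaps move by no more than 0.3 kcal/mol; the order that is called in electronic energy, in 151 pairs, stands in the zero-point-corrected energy in 145, is turned round in none and is too close to call in 6; this pair is among those counted.

If a further pair of this class is in question, carry the gap over from electronic energy to the zero-point-corrected energy unchanged and allow 0.3 kcal/mol, which covers eight cases of ten; against a gap's 0.2 kcal/mol, a barrier's own median move is 2.5 kcal/mol: twice as much or more; these numbers leave aside how near the harmonic treatment comes to the truth.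

Here the gap moves by 0.0 kcal/mol and so lies within the 0.3 kcal/mol that eight of ten keep; the order of the two holds, with the chloro member the lower in electronic energy as in the zero-point-corrected energy.

How often such an estimate holds was counted on some computed cases of the class; for further cases it may hold less often.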